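As a synthetic chemist I start where the forecaster started. It saw the drawn structures, the bonds that change, the level, the medium and the question, and it saw no number from the calculation. The step as drawn is `C[C:7]1=[C:10](Br)[CH2:5][CH:2]=[CH:9][CH2:1]1>>C[c:7]1[c:10](Br)[cH:5][cH:2][cH:9][cH:1]1.[H][H]`. As drawn, from left to right, this step is a loss of dihydrogen from a cyclohexa-1,4-diene to an arene. The drawing is easy to read. C1 and C5 are the two saturated carbons of the six-membered ring, with two ring atoms between them on each side. H1 sits on C1 and H5 on C5. The methyl group stands on C7 and the bromine on C10, and those two carbons share one double bond, while C2 and C9 share the other. Two carbon-hydrogen bonds break, and one new bond forms between the two hydrogens.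

The forecaster pictured the two hydrogens leaving in one concerted move and joining as they went. It reasoned that both carbon-hydrogen bonds would have to stretch substantially while the bond between the hydrogens was still forming. The forecaster inferred its barrier from that demand. The forecaster assumed that the effects of the methyl group and the bromine would nearly cancel. It expected the breaking H5-C5 bond to be clearly stretched at the top of the climb. It expected the forming H5-H1 bond to be already short and somewhat longer than in free dihydrogen. The forecaster reasoned that bonds breaking and forming at an even pace should give a central transition state.

Now the energy. Energies are given in free energy (harmonic, 1 M) at ωB97M-V/def2-TZVP//B3LYP-D3(BJ)/def2-SVP in the gas phase, unless something else is named, and a barrier is counted from the reactant at its lowest located minimum. The calculation gives a reaction energy of -9.0 kcal/mol in free energy (harmonic, 1 M) between the separate, relaxed molecules of the two sides at ωB97M-V/def2-TZVP//B3LYP-D3(BJ)/def2-SVP in the gas phase. The climb comes out as a 47.8 kcal/mol barrier in free energy (harmonic, 1 M) above the reactant at its lowest located minimum at ωB97M-V/def2-TZVP//B3LYP-D3(BJ)/def2-SVP in the gas phase. The blind forecast of 43.0 kcal/mol for the barrier in free energy (harmonic, 1 M) above the reactant at its lowest located minimum at ωB97M-V/def2-TZVP//B3LYP-D3(BJ)/def2-SVP in the gas phase came out 4.8 kcal/mol too low.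

The lengths come next. The optimised reactant has H5-C5 at 1.11 Å at the reactant end of the path. The saddle point has H5-C5 at 1.51 Å at the transition state. The forecast of 1.55 Å for H5-C5 came out 0.04 Å too long, which counts as a hit. On the other saturated carbon the reactant has C1-H1 at 1.11 Å at the reactant end of the path, and the saddle point has C1-H1 at 1.51 Å at the transition state. H5-C5 at the transition state, 1.51 Å, and C1-H1, 1.51 Å, are about the same. The hydrogen molecule that leaves has H5-H1 at 0.76 Å at the product end of the path. The saddle point has H5-H1 at 1.03 Å at the transition state. The forecast of 1.02 Å for H5-H1 came out 0.01 Å too short, which counts as a hit.

By bond order is meant the Wiberg bond order in the IAO basis, by charge the IAO charge, at B3LYP-D3(BJ)/def2-SVP. The charges on the two hydrogens come next. H5 shows a charge of 0.14 e on H5 at the reactant end of the path and a charge of 0.03 e on H5 at the transition state. H1 shows a charge of 0.13 e on H1 at the reactant end of the path and a charge of 0.03 e on H1 at the transition state.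

How far has each bond come at the saddle point? The calculation has an H5-H1 bond order of 0.43. The bond order of H5-C5 at the transition state, 0.45, and that of C1-H1, 0.45, are about the same. Around the ring, the bonds at C5 carry a C5-C10 bond order of 1.18 at the transition state and a C5-C2 bond order of 1.20. Those at C1 carry a C7-C1 bond order of 1.15 and a C1-C9 bond order of 1.20. The two bonds drawn double in the reactant carry a C10-C7 bond order of 1.63 and a C9-C2 bond order of 1.69.

On the whole path, the path runs in one stage, and along the path H5-C5 and C1-H1 change together. H5-H1 stands at 43% of its change in bond order at the transition state. H5-C5 stands at 51% of its change in bond order. C1-H1 stands at 51% of its change in bond order. H5-C5 and C1-H1 are about equally far along at the transition state. The saddle point also has a synchronicity of 0.95 at the transition state. The three forming and breaking bonds have made 48% of their change in bond order on average at the transition state. The blind forecast that the transition state would be central holds: the transition state is central.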